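`C=C/[CH:8]=[N+:9](/C)[CH2-:3].FC(F)(F)[CH:2]=[CH2:4]>>C=C[C@H:8]1[N:9](C)[CH2:3][C@H:2](C(F)(F)F)[CH2:4]1`

`C=C/[CH:8]=[N+:9](/C)[CH2-:3].N#CC[CH:2]=[CH2:4]>>C=C[C@@H:8]1[N:9](C)[CH2:3][C@@H:2](CC#N)[CH2:4]1`

One class holds both reactions shown: taken from left to right as drawn, either one is a 1,3-dipolar cycloaddition of an azomethine ylide to an alkene.

The same ylide, `C=C/[CH:8]=[N+:9](/C)[CH2-:3]`, stands on the left-hand side of both reactions, with an open chain running C3, N9, C8, a formal positive charge on N9 and a formal negative charge on C3. Beside it stands a terminal alkene with its double bond between C2 and C4: `FC(F)(F)[CH:2]=[CH2:4]` in the trifluoromethyl member, `N#CC[CH:2]=[CH2:4]` in the cyanomethyl member. The right-hand side of each reaction holds one neutral molecule, `C=C[C@H:8]1[N:9](C)[CH2:3][C@H:2](C(F)(F)F)[CH2:4]1` for the trifluoromethyl member and `C=C[C@@H:8]1[N:9](C)[CH2:3][C@@H:2](CC#N)[CH2:4]1` for the cyanomethyl member, built on a saturated five-membered ring of N9, C3, C2, C4 and C8. In both reactions the right-hand side has two bonds that the left-hand side lacks: C8-C4 forms and C3-C2 forms. C8-N9 drops to a single bond, C4-C2 drops to a single bond, and the formal charges are gone. The one group changed is on C2, an atom whose bonds change, on both sides of the arrow. In the trifluoromethyl member, C2 carries a carbon bearing three fluorines. In the cyanomethyl member, C2 carries a methylene, and the cyano group sits on that methylene, one atom off C2.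

Reaction energies are ranked with their signs, the more negative being the lower, and not ranked at 1.0 kcal/mol or less apart; at neither level is a structure relaxed again: reactants and products stand as optimised at B3LYP-D3(BJ)/def2-SVP; the reaction energies compared are electronic ones, for the gas phase; a reaction energy is, for both members, the difference between the separate, relaxed molecules of the two sides, left-hand side subtracted from right-hand side.

At M06-2X/def2-TZVP the reaction energy of the trifluoromethyl member is -68.4 kcal/mol and that of the cyanomethyl member -64.6 kcal/mol; the two differ by 3.8 kcal/mol, with the trifluoromethyl member the lower.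

For the reaction energy at ωB97M-V/def2-TZVP the calculation returns -73.3 kcal/mol for the trifluoromethyl member and -69.8 kcal/mol for the cyanomethyl member: a difference of 3.5 kcal/mol, and the trifluoromethyl member lies lower.

The difference, the cyanomethyl member's reaction energy less the trifluoromethyl member's, is itself a reaction energy: that of a formal exchange, the cyanomethyl member's reaction run forwards and the trifluoromethyl member's run backwards.

As the level changes, the trifluoromethyl member's reaction energy shifts by -4.9 kcal/mol, the cyanomethyl member's by -5.2 kcal/mol; that takes the difference from +3.8 kcal/mol to +3.5 kcal/mol: a change of 0.3 kcal/mol.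

In this class, where 603 pairs of 487 reactions are counted, a reaction energy shifts by 4.4 kcal/mol in the median, a difference by 0.3 kcal/mol (sizes only); eight in ten differences change by 0.7 kcal/mol at most; 473 pairs can be ranked at M06-2X/def2-TZVP, and at ωB97M-V/def2-TZVP the ranking is unchanged in 445, reversed in none and lost, as too close, in 28; this pair is one of the pairs counted for the class.

Looking ahead to the next pair of this class, no correction is applied: the difference at M06-2X/def2-TZVP is taken over at ωB97M-V/def2-TZVP, and eight times out of ten that misses by 0.7 kcal/mol or less; of the 473 ranked pairs the ranking survives in 445; one reaction energy alone shifts by 4.4 kcal/mol in the median, at least double the 0.3 kcal/mol of a difference; the accuracy of either level is not what these counts test.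

For this pair the rule is off by 0.3 kcal/mol, a miss within the 0.7 kcal/mol that covers eight pairs in ten; and the trifluoromethyl member keeps the lower reaction energy from M06-2X/def2-TZVP to ωB97M-V/def2-TZVP.

How often such an estimate holds was counted on some computed cases of the class; for further cases it may hold less often.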